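`C[Si](C)(C)C[C:1]#[N+:4][N-:2][C:9](C1CC1)=[O:7]`

C1 carries a trimethylsilylmethyl group and stands in a triple bond to N4, which bears a formal positive charge. N4 is bonded to N2, which bears a formal negative charge, and N2 is bonded to C9. C9 holds a cyclopropyl group and a double bond to O7. The chain C1, N4, N2, C9, O7 runs over five atoms, and its two ends are C1 and O7.

The step as drawn is `C[Si](C)(C)C[C:1]#[N+:4][N-:2][C:9](C1CC1)=[O:7]>>C[Si](C)(C)C[c:1]1[n:4][n:2][c:9](C2CC2)[o:7]1`.

As drawn, from left to right, this step is a ring closure of an N-acyl nitrile imine to a 1,3,4-oxadiazole.

Which bonds must change between the two drawings? One bond forms, C1-O7, and it closes a five-membered ring of C1, N4, N2, C9 and O7. C1-N4 drops to a double bond, C9-O7 drops to a single bond, and N2-C9 rises to a double bond. The trimethylsilylmethyl group stays on C1, and the cyclopropyl group stays on C9.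

Where do the structures of the path come from? The saddle point and the minima on both sides were optimised at B3LYP-D3(BJ)/def2-SVP. The two other levels, M06-2X/6-31G(d) and ωB97X-D/def2-SVP, are single points on those geometries. How high is the barrier at each level, and how far do the values lie apart?

The setting, unless another is named: electronic energy, B3LYP-D3(BJ)/def2-SVP, the gas phase, with a barrier measured from the reactant at its lowest located minimum.

Reaching the saddle point takes a barrier that comes to 7.6 kcal/mol above the reactant at its lowest located minimum, in electronic energy at B3LYP-D3(BJ)/def2-SVP in the gas phase. The single point at the next level yields a barrier that comes to 8.2 kcal/mol above the reactant at its lowest located minimum, in electronic energy at M06-2X/6-31G(d)//B3LYP-D3(BJ)/def2-SVP in the gas phase. The remaining level gives a barrier that comes to 8.1 kcal/mol above the reactant at its lowest located minimum, in electronic energy at ωB97X-D/def2-SVP//B3LYP-D3(BJ)/def2-SVP in the gas phase.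

What of the energy of the step as a whole? The calculation assigns it a reaction energy that comes to -24.6 kcal/mol between the reactant and the product, each at its lowest located minimum, in electronic energy at B3LYP-D3(BJ)/def2-SVP in the gas phase. The next level brings a reaction energy that comes to -33.0 kcal/mol between the reactant and the product, each at its lowest located minimum, in electronic energy at M06-2X/6-31G(d)//B3LYP-D3(BJ)/def2-SVP in the gas phase. The remaining level gives a reaction energy that comes to -30.2 kcal/mol between the reactant and the product, each at its lowest located minimum, in electronic energy at ωB97X-D/def2-SVP//B3LYP-D3(BJ)/def2-SVP in the gas phase.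

How far does the barrier at each single point lie from the value at the geometry's own level? For the first of the two, in electronic energy in the gas phase, the change from B3LYP-D3(BJ)/def2-SVP to M06-2X/6-31G(d)//B3LYP-D3(BJ)/def2-SVP moves the barrier, counted from the reactant at its lowest located minimum, by 0.6 kcal/mol: the two values count as about the same. For the second, in electronic energy in the gas phase, the change from B3LYP-D3(BJ)/def2-SVP to ωB97X-D/def2-SVP//B3LYP-D3(BJ)/def2-SVP moves the barrier, counted from the reactant at its lowest located minimum, by 0.5 kcal/mol: the two values count as about the same.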